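Student: When someone quotes "the barrier" for this allyl shift, which number do they mean?

Tutor: Start with the drawing, `C[N:5]([CH2:1][CH:6]=[CH2:7])[C:8](C(F)F)=[CH2:2]>>C/[N:5]=[C:8](/C(F)F)[CH2:2][CH2:7][CH:6]=[CH2:1]`. N5 carries a methyl group, the allyl chain through C1, and the vinyl carbon C8. C8 bears a difluoromethyl group and is doubly bonded to the methylene end C2. Across the step C2-C7 forms and N5-C1 breaks. C8-N5 rises to a double bond, and C1-C6 rises to a double bond. C2-C8 drops to a single bond, and C6-C7 drops to a single bond. The six reacting atoms make a ring at the transition state, in the chair shape.

From the structures alone, the forecaster reasoned that the methyl group on nitrogen should help the push of electron density toward the allyl end. It thought that the difluoromethyl group would make the attacking carbon a poorer partner and should add to the climb. The forecaster judged that the climb would be the one typical of neutral, uncatalysed shifts of this kind. For the energy balance, the forecaster argued that the trade of bonds should release energy.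

Before any value, the convention: unless something else is named, an energy here is an electronic energy at ωB97M-V/def2-TZVP on geometries from B3LYP-D3(BJ)/def2-SVP in the gas phase, and a barrier is counted from the reactant at its lowest located minimum. For this saddle point the calculation gives a barrier in electronic energy above the reactant at its lowest located minimum at ωB97M-V/def2-TZVP//B3LYP-D3(BJ)/def2-SVP in the gas phase that comes to 38.5 kcal/mol. The blind forecast of 26.0 kcal/mol for the barrier in electronic energy above the reactant at its lowest located minimum at ωB97M-V/def2-TZVP//B3LYP-D3(BJ)/def2-SVP in the gas phase was 12.5 kcal/mol too low. The two sides of the equation differ by a reaction energy in electronic energy between the separate, relaxed molecules of the two sides at ωB97M-V/def2-TZVP//B3LYP-D3(BJ)/def2-SVP in the gas phase that comes to -7.9 kcal/mol. On that balance, the blind forecast of -15.0 kcal/mol for the reaction energy in electronic energy between the separate, relaxed molecules of the two sides at ωB97M-V/def2-TZVP//B3LYP-D3(BJ)/def2-SVP in the gas phase was 7.1 kcal/mol too low.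

Now the starting point of the count. The path from the saddle point ends in a reactant minimum of its own, and counting from there yields a barrier in electronic energy above the minimum at the reactant end of the path at ωB97M-V/def2-TZVP//B3LYP-D3(BJ)/def2-SVP in the gas phase that comes to 35.9 kcal/mol.

Next, the level of theory. With the saddle point and the minima on both sides kept as optimised at B3LYP-D3(BJ)/def2-SVP, the barrier in electronic energy above the reactant at its lowest located minimum in the gas phase comes to 34.4 kcal/mol at B3LYP-D3(BJ)/def2-SVP, 33.3 kcal/mol at B3LYP-D3(BJ)/def2-TZVP, 38.0 kcal/mol at M06-2X/def2-TZVP, 39.8 kcal/mol at ωB97X-D/def2-TZVP and 38.5 kcal/mol at ωB97M-V/def2-TZVP. Against the level of the geometry itself, in electronic energy in the gas phase, the change from B3LYP-D3(BJ)/def2-SVP to B3LYP-D3(BJ)/def2-TZVP//B3LYP-D3(BJ)/def2-SVP lowers the barrier, counted from the reactant at its lowest located minimum, by 1.1 kcal/mol. With another functional, in electronic energy in the gas phase, the change from B3LYP-D3(BJ)/def2-SVP to M06-2X/def2-TZVP//B3LYP-D3(BJ)/def2-SVP raises the barrier, counted from the reactant at its lowest located minimum, by 3.6 kcal/mol. With a third, in electronic energy in the gas phase, the change from B3LYP-D3(BJ)/def2-SVP to ωB97X-D/def2-TZVP//B3LYP-D3(BJ)/def2-SVP raises the barrier, counted from the reactant at its lowest located minimum, by 5.3 kcal/mol.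

The medium comes at the end. Going from the gas phase to the SMD (solvation model based on density) continuum model of toluene at B3LYP-D3(BJ)/def2-SVP, in electronic energy, moves the barrier, counted from the reactant at its lowest located minimum, by 0.0 kcal/mol, which counts as about the same. Going from the gas phase to the SMD (solvation model based on density) continuum model of acetonitrile at B3LYP-D3(BJ)/def2-SVP, in electronic energy, moves the barrier, counted from the reactant at its lowest located minimum, by 0.1 kcal/mol, which counts as about the same.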